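`CCC[C@H:2]([CH3:3])[O:1][C:8](C)=[O:5]`

Six atoms make up the ring in which the bonds change: O5, C8, O1, C2, C3 and H3. In the ester, O5 is the carbonyl oxygen, O1 is the oxygen that links C8 to C2, and C3 is a methyl carbon on C2 that carries H3. Around this ring H3-O5 forms, H3-C3 breaks and C2-O1 breaks. C3-C2 and O1-C8 each rise to a double bond, and C8-O5 drops to a single bond. One bond forms, two break and the other three change order. Two such reactions stand side by side: `CCC[C@H:2]([CH3:3])[O:1][C:8](C)=[O:5]>>CCC[CH:2]=[CH2:3].C[C:8](=[O:1])[OH:5]` and `CN(C)C(=O)[C@H:2]([O:1][C:8](C)=[O:5])[CH3:3]>>C[C:8]([OH:5])=[O:1].CN(C)C(=O)[CH:2]=[CH2:3]`.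

The two esters, `CCC[C@H:2]([CH3:3])[O:1][C:8](C)=[O:5]` and `C[C:8](=[O:5])[O:1][C@H:2]([CH3:3])C(=O)N(C)C`, share the acetyl part, the ring atoms and the methyl carbon C3. They differ in one group on C2, the atom at which C2-O1 breaks and C3-C2 rises to a double bond. In the 2-pentyl member that group is a propyl chain; in the 1-(dimethylcarbamoyl)ethyl member it is the dimethylamide group, joined through its carbonyl carbon. How far does this exchange on C2 move the barrier? Does the transition state carry the change at C2 alone, or also at the other reacting atoms?

Energies are given in electronic energy at ωB97M-V/def2-TZVP//B3LYP-D3(BJ)/def2-SVP in the gas phase, unless something else is named, and a barrier is counted from the reactant at its lowest located minimum. In this pair, going from the 1-(dimethylcarbamoyl)ethyl member to the 2-pentyl member lowers the barrier in electronic energy above the reactant at its lowest located minimum at ωB97M-V/def2-TZVP//B3LYP-D3(BJ)/def2-SVP in the gas phase by 2.2 kcal/mol, from 52.1 kcal/mol to 49.9 kcal/mol. Beside this stands a second pair of barriers: the barrier in electronic energy above the reactant at its lowest located minimum at B3LYP-D3(BJ)/def2-SVP in the gas phase for the 1-(dimethylcarbamoyl)ethyl member, 45.7 kcal/mol, and that for the 2-pentyl member, 46.4 kcal/mol, are about the same.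

Now the transition states. Bond orders are Wiberg bond orders in the IAO basis and charges are IAO charges, at B3LYP-D3(BJ)/def2-SVP. The changed group stands on C2. The bonds to ask about are C2-O1 at that atom, then H3-C3 at the neighbouring carbon and H3-O5 across the ring. For these three bonds, the two members are about the same in the mean share of their change in bond order that the three forming and breaking bonds have made, the charge on H3, the charge on O1 and the synchronicity, all at the transition state. On the reaction path, the transition state is central in both members.

Where does the step end? Each ester gives acetic acid and an alkene. Starting from `CCC[C@H](C)OC(C)=O`, the step has a reaction energy of 20.6 kcal/mol in electronic energy between the separate, relaxed molecules of the two sides at ωB97M-V/def2-TZVP//B3LYP-D3(BJ)/def2-SVP in the gas phase for the 2-pentyl member. Starting from `CC(=O)O[C@H](C)C(=O)N(C)C`, it has a reaction energy of 19.6 kcal/mol in electronic energy between the separate, relaxed molecules of the two sides at ωB97M-V/def2-TZVP//B3LYP-D3(BJ)/def2-SVP in the gas phase for the 1-(dimethylcarbamoyl)ethyl member.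

Which reacting atoms carry a difference in charge? O5, the oxygen that receives H3, carries a charge of -0.48 e on O5 at the transition state of the 2-pentyl member, against a charge of -0.46 e on O5 at the transition state of the 1-(dimethylcarbamoyl)ethyl member. At the carbon that gives up H3, the charge on C3 at the transition state of the 2-pentyl member, -0.47 e, is more negative than that at the transition state of the 1-(dimethylcarbamoyl)ethyl member, -0.44 e. At the carbon that bears the changed group, the charge on C2 at the transition state of the 1-(dimethylcarbamoyl)ethyl member, 0.04 e, is more negative than that at the transition state of the 2-pentyl member, 0.12 e. Does the charge on C2 go along with the barrier here?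

In this pair the lower barrier in electronic energy above the reactant at its lowest located minimum at ωB97M-V/def2-TZVP//B3LYP-D3(BJ)/def2-SVP in the gas phase goes with the more positive charge on C2 at the transition state.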